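On seeing `OC[C@:6]12[C@H](C3CC3)C[C@H:3]([N:2]=[N:4]1)[N:8]=[N:5]2>>OC[C:6]1=[N:4][N:2]=[CH:3]C[C@H]1C1CC1.[N:8]#[N:5]`, the forecaster thought of a cage shedding one of its bridges.

As drawn, from left to right, this step is a retro-Diels-Alder loss of dinitrogen from the bridged adduct of an azine and an alkene or allene.

Reading the drawing first, for my own sake. C6 carries the hydroxymethyl group, has no hydrogen, and is bonded to N4 and N5. C3 carries one hydrogen and is bonded to N2 and N8. Those two carbons are the bridgeheads. One bridge between them is the azo unit N2-N4, another is the azo unit N5-N8, and the third is a two-carbon piece, a methylene plus the carbon with the cyclopropyl group. C6-N5 and N8-C3 break, and N5-N8 leaves as `N#N`, rising to a triple bond. What stays behind is `OC[C:6]1=[N:4][N:2]=[CH:3]C[C@H]1C1CC1`, a ring of six atoms. In that drawn product C6-N4 rises to a double bond, C3-N2 rises to a double bond, and N2-N4 drops to a single bond.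

Now the forecast, reasoned from the structures alone. The forecaster reasoned that the step would trade two weak azo links for a conjugated ring and for dinitrogen. The forecaster concluded that the driving force would be enormous. Because the reaction should be so strongly downhill, the transition state should come early along the path. The two breaking bonds should then be stretched only modestly beyond normal single-bond lengths. The barrier should be low as well. The forecaster argued that the more substituted carbon C6 would tolerate partial radical or cationic character better than C3 as its bond to nitrogen lengthened. Hence C6-N5 should be slightly longer than N8-C3 at the transition state, and the concerted path should keep the two close.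

Now the calculation, with one convention to keep in mind for everything that comes next: by bond order is meant the Wiberg bond order in the IAO basis, by charge the IAO charge, at B3LYP-D3(BJ)/def2-SVP.

How far do the two breaking bonds stretch? Start with the bond at the quaternary carbon. The calculation has C6-N5 measuring 1.48 Å at the reactant end of the path and C6-N5 measuring 1.83 Å at the transition state. The forecast of 2.12 Å for C6-N5 proved 0.29 Å too long. Next comes the bond at the carbon with the hydrogen, with N8-C3 measuring 1.47 Å at the reactant end of the path and N8-C3 measuring 1.82 Å at the transition state. The forecast of 2.05 Å for N8-C3 proved 0.23 Å too long. Side by side, C6-N5 at the transition state, 1.83 Å, and N8-C3, 1.82 Å, are about the same.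

What do the bonds look like electronically at that point? The two breaking bonds show a C6-N5 bond order of 0.54 at the transition state and an N8-C3 bond order of 0.56. The bonds that stay in the ring carry a C6-N4 bond order of 1.27, a C3-N2 bond order of 1.29 and an N2-N4 bond order of 1.53. In the departing bridge the calculation has an N5-N8 bond order of 2.34.

How far along the way to the product is that? C6-N5 has covered 44% of the way to its product bond order, and N8-C3 has covered 43% of the way to its product bond order. The two breaking bonds have made 43% of their change in bond order on average. The blind forecast that the transition state would be early does not hold: the transition state is central. For the shape of the path, the path runs in one stage, and along the path C6-N5 and N8-C3 change together. C6-N5 and N8-C3 are about equally far along at the transition state.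

That leaves the energies. A note on their setting goes here: the setting, unless another is named: electronic energy, ωB97M-V/def2-TZVP//B3LYP-D3(BJ)/def2-SVP, the gas phase, with a barrier measured from the minimum at the reactant end of the path. Over the whole step the calculation gives a reaction energy of -35.2 kcal/mol at ωB97M-V/def2-TZVP//B3LYP-D3(BJ)/def2-SVP in the gas phase, in electronic energy, between the minima at the two ends of the path. How high is the climb to get there? It comes out as a barrier of 13.7 kcal/mol at ωB97M-V/def2-TZVP//B3LYP-D3(BJ)/def2-SVP in the gas phase, in electronic energy, above the minimum at the reactant end of the path. The blind forecast of 12.0 kcal/mol for the barrier in electronic energy above the minimum at the reactant end of the path at ωB97M-V/def2-TZVP//B3LYP-D3(BJ)/def2-SVP in the gas phase proved 1.7 kcal/mol too low, which counts as a hit.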